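What sits at the reacting atoms of `CC/[N:5]=[CH:3]/[CH:8]=[C:4](/C)[O:6][SiH:7](C)C`? N5 carries an ethyl group and is double-bonded to C3, which bears one hydrogen. C8, also with one hydrogen, stands between C3 and C4 and is double-bonded to C4. C4 carries a methyl group and O6, and O6 carries Si7. Si7 bears one hydrogen and two methyl groups. The atoms N5, C3, C8, C4 and O6 make an open chain of five, with Si7 on its oxygen end.

Which structure stands at the other end of the step? It is `CC[N:5](/[CH:3]=[CH:8]\[C:4](C)=[O:6])[SiH:7](C)C`.

As drawn, from left to right, this step is a 1,5-shift of a silyl group from oxygen to nitrogen.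

Which bonds change? N5-Si7 forms and O6-Si7 breaks. Along the chain, N5-C3 drops to a single bond, C3-C8 rises to a double bond, C8-C4 drops to a single bond, and C4-O6 rises to a double bond.

What is new in the product? N5 now bears three single bonds, to the ethyl group, C3 and Si7, and C4 bears a carbonyl oxygen, O6, beside its methyl group.

The geometries come from B3LYP-D3(BJ)/def2-SVP; the barriers, electronic energies in the gas phase, count from the reactant at its lowest located minimum.

This step's barrier is 2.4 kcal/mol at B3LYP-D3(BJ)/def2-SVP and 3.4 kcal/mol at B3LYP-D3(BJ)/def2-TZVP: it moves by +1.0 kcal/mol.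

In its class, 64 steps computed alike, the same change comes to +1.1 kcal/mol in the median and to between +0.7 kcal/mol and +3.0 kcal/mol in eight of ten: this step lies inside that span.

The class's median move, +1.1 kcal/mol, is smaller than the allowance, so it is the allowance that counts; what carries over to a next step computed alike is the barrier at B3LYP-D3(BJ)/def2-SVP plus the class's median, with an allowance of 1.9 kcal/mol, as an estimate of the barrier at B3LYP-D3(BJ)/def2-TZVP: of the steps counted, eight of ten or more bear that out.

Left as it stands, this step's 2.4 kcal/mol at B3LYP-D3(BJ)/def2-SVP lies 1.0 kcal/mol from its barrier at B3LYP-D3(BJ)/def2-TZVP; the class's median added gives a sum of 3.5 kcal/mol, 0.1 kcal/mol away: within the allowance.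

This step is one of the 64 steps counted.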